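`CC(C)(C)[c:5]1o[cH:7][c:1](N)[cH:3]1`

Start with what sits on the reacting atoms: C5 carries a tert-butyl group, C1 carries an amino group, and the ring oxygen stands between C5 and C7. Here is the step as drawn: `CC(C)(C)[c:5]1o[cH:7][c:1](N)[cH:3]1>>CC(C)(C)[C:5]12O[CH:7]1[C:1](N)=[CH:3]2`. The steps classed with this one are steps that start from one molecule, taken from a public data set and computed anew; they share one pattern of bonds with it: a carbon-carbon bond forms, an aromatic carbon-carbon bond becomes a double bond, two aromatic carbon-carbon bonds become single bonds and two aromatic carbon-oxygen bonds become single bonds. Membership goes by the changing bonds and by which of them share an atom, not by what else the molecule bears; the largest member has 10 non-hydrogen atoms.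

What do you have on the left? A furan: a five-membered aromatic ring of one oxygen and four carbons. Go round it from C5 and you meet C3, C1, C7 and then the oxygen. C3 and C7 each bear one hydrogen, while C5 and C1 bear their substituents. Write the ring with alternating bonds, and C5-C3 and C1-C7 are its two double bonds, with C1-C3 the single bond that links them. C5 and C7 are both bonded to the oxygen, yet they are not bonded to each other.

Which bond is new? C5-C7 forms, straight across the ring. What becomes of the other three? C5-C3 drops to a single bond, C1-C7 drops to a single bond, and C1-C3 rises to a double bond.

What do you have on the right? An isomer of the furan with two fused rings that share the new bond: a three-membered ring of the oxygen, C5 and C7, and a four-membered carbon ring. C5 now bears the tert-butyl group, the oxygen, C3 and C7. The amino group stands on the one double bond of the product.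

Electronic energies in the gas phase, barriers from the minimum at the reactant end of the path; both levels on geometries from B3LYP-D3(BJ)/def2-SVP. This step's barrier reads 92.2 kcal/mol at B3LYP-D3(BJ)/def2-SVP and 89.9 kcal/mol at ωB97M-V/def2-TZVP, a move by -2.3 kcal/mol. Among the 61 steps of its class computed alike the median move is -2.3 kcal/mol; between -3.2 kcal/mol and -1.2 kcal/mol lie eight of ten: this step lies inside that span. What carries over to a next step computed alike is the barrier at B3LYP-D3(BJ)/def2-SVP plus the class's median, with an allowance of 1.1 kcal/mol, as an estimate of the barrier at ωB97M-V/def2-TZVP: eight of ten or more of the counted steps lay inside. Left as it stands, this step's 92.2 kcal/mol at B3LYP-D3(BJ)/def2-SVP lies 2.3 kcal/mol from its barrier at ωB97M-V/def2-TZVP; adding the median gives 89.9 kcal/mol and leaves 0.0 kcal/mol: within the allowance. This step belongs to the 61 steps counted.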